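The forecaster could see the structures, the bonds that change, the level and the medium, and it could see no number from the calculation. The reaction as drawn is `CC[N+:9](=[CH2:4])[O-:3].C[C:1]#[C:7]c1cccnc1>>CC[N:9]1[CH2:4][C:7](c2cccnc2)=[C:1](C)[O:3]1`. As drawn, from left to right, this step is a 1,3-dipolar cycloaddition of a nitrone to an alkyne. Partner A is `[CH2:4]=[N+:9]([O-:3])CC`, which bears O3, C4 and N9, and partner B is `C[C:1]#[C:7]c1cccnc1`, which bears C1 and C7.

Several things can be read off these drawings. Partner A carries two hydrogens on C4 and an ethyl group on N9. Partner B carries a methyl group on C1 and a pyridine ring on C7. Two bonds form, C4-C7 and O3-C1, and a ring of five atoms closes through N9, C4, C7, C1 and O3. C4-N9 drops to a single bond, and C7-C1 is a double bond in the product.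

The forecaster reasoned that the two new bonds differed in type and that the two alkyne ends differed electronically. From this it expected an uneven transition state. The forecaster expected C4-C7 to be the more advanced bond, and it expected O3-C1 to lag at a greater distance. It reasoned that the methyl group on C1 and the ethyl group on N9 would add cost on the oxygen side. For the barrier, the forecaster judged that the internal substitution of the alkyne and the twist of the aryl ring should add to it, and that counting from the complex of the two partners should add back the complexation energy. The forecaster concluded that pyramidalization would already be considerable at the transition state, so that this point should sit at a central position along the path.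

The calculation comes next, and its energies open the account. The level is ωB97M-V/def2-TZVP//B3LYP-D3(BJ)/def2-SVP in the gas phase, the energies are given in electronic energy with zero-point energy and a barrier is counted from the complex of the two partners, unless something else is named. For the step at hand, the calculation gives a barrier of 20.0 kcal/mol in electronic energy with zero-point energy above the complex of the two partners at ωB97M-V/def2-TZVP//B3LYP-D3(BJ)/def2-SVP in the gas phase. The blind forecast of 20.0 kcal/mol for the barrier in electronic energy with zero-point energy above the complex of the two partners at ωB97M-V/def2-TZVP//B3LYP-D3(BJ)/def2-SVP in the gas phase is exactly the calculated value and counts as a hit. The step as a whole comes with a -40.6 kcal/mol reaction energy in electronic energy with zero-point energy between the minima at the two ends of the path at ωB97M-V/def2-TZVP//B3LYP-D3(BJ)/def2-SVP in the gas phase.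

The geometry of the saddle point is the next question. The optimised structure has C4-C7 measuring 2.21 Å at the transition state, against C4-C7 measuring 1.51 Å at the product end of the path. The blind forecast of 2.20 Å for C4-C7 at the transition state is 0.01 Å shorter than the calculated value and counts as a hit. The same saddle point has O3-C1 measuring 2.05 Å, against O3-C1 measuring 1.36 Å at the product end of the path. The blind forecast of 2.35 Å for O3-C1 at the transition state is 0.30 Å longer than the calculated value. The expectation that O3-C1 would be longer than C4-C7 at the transition state does not hold.

Then come the frontier orbitals of the two partners. Partner A has the HOMO of partner A at -6.1 eV at B3LYP-D3(BJ)/def2-SVP and the LUMO of partner A at -0.7 eV at B3LYP-D3(BJ)/def2-SVP. Partner B has the HOMO of partner B at -6.5 eV at B3LYP-D3(BJ)/def2-SVP and the LUMO of partner B at -1.2 eV at B3LYP-D3(BJ)/def2-SVP. The gap from the HOMO of partner B to the LUMO of partner A at B3LYP-D3(BJ)/def2-SVP, 5.8 eV, is larger than the gap from the HOMO of partner A to the LUMO of partner B at B3LYP-D3(BJ)/def2-SVP, 4.9 eV.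

What happens to the charge on the way to the saddle point? Charges are IAO charges and bond orders are Wiberg bond orders in the IAO basis, at B3LYP-D3(BJ)/def2-SVP. Partner A has given up 0.05 e of charge at the transition state, and partner B has taken up 0.05 e of charge at the transition state. At the oxygen end of partner A, the calculation sets O3 with a charge of -0.52 e at the reactant end of the path beside O3 with a charge of -0.43 e at the transition state. At the carbon end, the pair is C4 with a charge of -0.26 e at the reactant end of the path and C4 with a charge of -0.18 e at the transition state.

How far have the bonds come at this point? The bonds that the partners bring with them show a C4-N9 bond order of 1.41, a C7-C1 bond order of 2.35 and an N9-O3 bond order of 1.21. The bond order of C4-C7 at the transition state, 0.33, and that of O3-C1, 0.34, are about the same. C4-C7 stands at 33% of its change in bond order at the transition state, and O3-C1 stands at 32% of its change in bond order. The two forming bonds have made 32% of their change in bond order on average. Along the path the bonds change in one stage, and along the path C4-C7 and O3-C1 change together. As to where the saddle point lies on the path, the blind forecast that the transition state would be central does not hold: this is an early transition state.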